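`C[C:1]1=[C:3](C)[CH2:6][C:9](=[O:7])[CH2:5]1`

Let us start with the groups: a methyl group on C1, a methyl group on C3, and the carbonyl carbon C9 with its oxygen O7, standing between the methylene carbons C5 and C6. We draw the step as `C[C:1]1=[C:3](C)[CH2:6][C:9](=[O:7])[CH2:5]1>>C[C:1]([C:3](C)=[CH2:6])=[CH2:5].[C-:9]#[O+:7]`. The ketone on the left is a five-membered ring. C1 and C3 are the doubly bonded pair of that ring, and each methylene carbon is attached to one of them: C5 to C1, C6 to C3. Reading across the arrow, C6-C9 and C5-C9 break, and C9 leaves with O7. C6-C3 rises to a double bond, C1-C5 rises to a double bond, and C3-C1 drops to a single bond. C9-O7 ends as the triple bond drawn in carbon monoxide. As drawn, from left to right, this step is a cheletropic loss of carbon monoxide from a cyclic ketone to a diene.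

The saddle point and the minima on both sides are optimised at B3LYP-D3(BJ)/def2-SVP, and each other level in this discussion is a single point on those geometries. How high does this saddle point stand above the ketone? And what number does each other level assign to it?

Throughout, energies are given in electronic energy at B3LYP-D3(BJ)/def2-SVP in the gas phase, unless something else is named, and a barrier is counted from the reactant at its lowest located minimum. For the loss of carbon monoxide from this ring, the calculation gives a 56.3 kcal/mol barrier in electronic energy above the reactant at its lowest located minimum at B3LYP-D3(BJ)/def2-SVP in the gas phase. Changing the basis set, we have a 54.7 kcal/mol barrier in electronic energy above the reactant at its lowest located minimum at B3LYP-D3(BJ)/6-31G(d)//B3LYP-D3(BJ)/def2-SVP in the gas phase. Another basis set brings a 52.9 kcal/mol barrier in electronic energy above the reactant at its lowest located minimum at B3LYP-D3(BJ)/def2-TZVP//B3LYP-D3(BJ)/def2-SVP in the gas phase. Keeping that basis set and changing the functional, we have a 56.1 kcal/mol barrier in electronic energy above the reactant at its lowest located minimum at M06-2X/def2-TZVP//B3LYP-D3(BJ)/def2-SVP in the gas phase. One further functional on that basis set brings a 61.0 kcal/mol barrier in electronic energy above the reactant at its lowest located minimum at ωB97X-D/def2-TZVP//B3LYP-D3(BJ)/def2-SVP in the gas phase.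

Now the two sides of the step, the ketone against the diene and carbon monoxide. Here we have a reaction energy in electronic energy between the separate, relaxed molecules of the two sides at B3LYP-D3(BJ)/def2-SVP in the gas phase that comes to 31.6 kcal/mol. Two single points carry a reaction energy in electronic energy between the separate, relaxed molecules of the two sides at B3LYP-D3(BJ)/6-31G(d)//B3LYP-D3(BJ)/def2-SVP in the gas phase that comes to 31.4 kcal/mol and a reaction energy in electronic energy between the separate, relaxed molecules of the two sides at B3LYP-D3(BJ)/def2-TZVP//B3LYP-D3(BJ)/def2-SVP in the gas phase that comes to 25.2 kcal/mol. The remaining two carry a reaction energy in electronic energy between the separate, relaxed molecules of the two sides at M06-2X/def2-TZVP//B3LYP-D3(BJ)/def2-SVP in the gas phase that comes to 24.4 kcal/mol and a reaction energy in electronic energy between the separate, relaxed molecules of the two sides at ωB97X-D/def2-TZVP//B3LYP-D3(BJ)/def2-SVP in the gas phase that comes to 29.6 kcal/mol.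

Back to the saddle point, taking each single point in the same order against the level of the geometry. In the calculation, going from B3LYP-D3(BJ)/def2-SVP to B3LYP-D3(BJ)/6-31G(d)//B3LYP-D3(BJ)/def2-SVP, in electronic energy in the gas phase, lowers the barrier, counted from the reactant at its lowest located minimum, by 1.6 kcal/mol. Next, going from B3LYP-D3(BJ)/def2-SVP to B3LYP-D3(BJ)/def2-TZVP//B3LYP-D3(BJ)/def2-SVP, in electronic energy in the gas phase, lowers the barrier, counted from the reactant at its lowest located minimum, by 3.4 kcal/mol. Then, going from B3LYP-D3(BJ)/def2-SVP to M06-2X/def2-TZVP//B3LYP-D3(BJ)/def2-SVP, in electronic energy in the gas phase, moves the barrier, counted from the reactant at its lowest located minimum, by 0.2 kcal/mol, which counts as about the same. And for the remaining single point, going from B3LYP-D3(BJ)/def2-SVP to ωB97X-D/def2-TZVP//B3LYP-D3(BJ)/def2-SVP, in electronic energy in the gas phase, raises the barrier, counted from the reactant at its lowest located minimum, by 4.6 kcal/mol.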